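What can be read off the drawing before any energy is asked for? The diene `[CH2:2]=[CH:5][C:1](=[CH2:9])C#N` carries a cyano group on C1, an inner carbon of the four-carbon chain that runs from C2 through C5 and C1 to C9. The dienophile `[CH2:8]=[CH:3]C(=O)N(C)C` carries a dimethylamide group on C3, and C8 is its free methylene end. C2-C3 forms and C9-C8 forms, so a ring of six atoms closes. C5-C1 rises to a double bond while C2-C5, C1-C9 and C3-C8 drop to single bonds, and the cyano group stays on C1 in the product `CN(C)C(=O)[C@@H]1CC=C(C#N)CC1`. The path considered is the endo one, with the amide carbonyl group s-cis to the dienophile's reacting double bond.

How high should the climb be? The forecaster reasoned that both partners are electron-poor, so that the usual interaction between diene and dienophile should be weakened. It reasoned that the dimethylamide group is a weak acceptor, and it expected a sluggish cycloaddition. For the reaction energy the forecaster expected a strongly negative value, since two pi bonds would be traded for two sigma bonds. It thought that the conjugation given up by the cyano group and by the amide would take something off that, but it was mistaken about the cyano group, which stays conjugated with a double bond in the product.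

A number means nothing until its convention is known: what follows is electronic energy at ωB97M-V/def2-TZVP on geometries from B3LYP-D3(BJ)/def2-SVP in the gas phase wherever nothing else is named, with each barrier counted from the separated molecules. The calculation gives a 15.7 kcal/mol barrier in electronic energy above the separated molecules at ωB97M-V/def2-TZVP//B3LYP-D3(BJ)/def2-SVP in the gas phase. On the height: the blind forecast of 22.0 kcal/mol for the barrier in electronic energy above the separated molecules at ωB97M-V/def2-TZVP//B3LYP-D3(BJ)/def2-SVP in the gas phase came out 6.3 kcal/mol too high. The other side of the path comes out as a reaction energy of -50.1 kcal/mol in electronic energy between the separate, relaxed molecules of the two sides at ωB97M-V/def2-TZVP//B3LYP-D3(BJ)/def2-SVP in the gas phase. On that quantity: the blind forecast of -38.0 kcal/mol for the reaction energy in electronic energy between the separate, relaxed molecules of the two sides at ωB97M-V/def2-TZVP//B3LYP-D3(BJ)/def2-SVP in the gas phase came out 12.1 kcal/mol too high.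

Which kind of energy is meant? In the calculation, going from electronic energy to electronic energy with zero-point energy raises the barrier by 1.8 kcal/mol. Next, going from electronic energy to enthalpy moves the barrier by 1.0 kcal/mol, which counts as about the same. Then comes the free energy, where going from electronic energy to free energy (harmonic, 1 atm) raises the barrier by 15.5 kcal/mol. With the other treatment of the low modes, going from electronic energy to free energy (low modes after Grimme, 1 atm) raises the barrier by 16.0 kcal/mol. What does a free energy take as its reference concentration? The standard state for dissolved species puts each of them at one mole per litre in place of the pressure of one atmosphere used for a gas. On that footing the calculation gives a 29.2 kcal/mol barrier in free energy (harmonic, 1 M) above the separated molecules at ωB97M-V/def2-TZVP//B3LYP-D3(BJ)/def2-SVP in the gas phase.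

From where is the count taken? The two partners can form a complex, and from it the calculation gives a 20.6 kcal/mol barrier in electronic energy above the complex of the two partners at ωB97M-V/def2-TZVP//B3LYP-D3(BJ)/def2-SVP in the gas phase.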